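In the reaction as drawn, `C[C@@H:2]1[O:9][C:1](=O)[CH2:7][CH:3]=[C:6]1c1cccc(C(F)(F)F)c1>>C/[CH:2]=[C:6](/c1cccc(C(F)(F)F)c1)[CH:3]=[CH2:7].O=[C:1]=[O:9]`, a methyl group and a hydrogen sit on C2, and a benzene ring with a trifluoromethyl group meta to its point of attachment sits on C6. As drawn, from left to right, this step is a retro-hetero-Diels-Alder loss of carbon dioxide from a 3,6-dihydro-2-pyranone to a diene. The reactant `C[C@@H:2]1[O:9][C:1](=O)[CH2:7][CH:3]=[C:6]1c1cccc(C(F)(F)F)c1` contains a six-membered ring of five carbons and one oxygen, running C2, O9, C1, C7, C3, C6 and back to C2. C1 is the carbonyl carbon of a ring ester: it carries its carbonyl oxygen outside the ring and is singly bonded to O9 and to C7. C7 is a methylene group that links C1 to the alkene carbon C3, and C3 carries one hydrogen. The ring double bond is C3-C6, so C6 bears no hydrogen: its neighbours are C3, C2 and the aryl carbon. C2 is the one stereocentre of the reactant, joined to O9, C6, the methyl carbon and its hydrogen. Two ring bonds break as drawn, C7-C1 and C2-O9. O9 and C1 depart as carbon dioxide, `O=[C:1]=[O:9]`, in which O9-C1 rises to a double bond. The remaining carbons C2, C6, C3 and C7 make up the open chain of the diene `[CH2:7]=[CH:3]/[C:6](=[CH:2]\C)c1cccc(C(F)(F)F)c1`: C7-C3 rises to a double bond, C6-C2 rises to a double bond, and C3-C6 drops to a single bond. C7 is now a methylene end, and C2 is an alkene carbon with its methyl group, drawn opposite the aryl group on C6. Every bond of the products joins atoms already bonded in the reactant. The methyl group, the benzene ring and the trifluoromethyl group have no bond among those that change. Counted from the reactant at its lowest located minimum: electronic energies, gas phase, geometries from B3LYP-D3(BJ)/def2-SVP throughout. -0.9 kcal/mol: by so much this step's barrier moves from M06-2X/def2-TZVP, 51.5 kcal/mol, to ωB97M-V/def2-TZVP, 50.6 kcal/mol. For that change the class's median is -1.4 kcal/mol over 476 steps computed alike; eight of ten lie between -1.8 kcal/mol and -0.9 kcal/mol; this step lies at the upper edge of that span. In eight of ten or more of these steps the class's median, added to the barrier at M06-2X/def2-TZVP, gave the barrier at ωB97M-V/def2-TZVP to within 0.5 kcal/mol: on a next step of the class computed alike allow for that much. Held against this step: the sum, 50.1 kcal/mol, lies 0.5 kcal/mol from the barrier at ωB97M-V/def2-TZVP, 50.6 kcal/mol: inside the allowance.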